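`F[C:1]F.C1CC([C:8]2=[CH:3]CCCC2)C1`

The bonds that have to be made are C1-C3 and C1-C8, in `F[C:1]F.C1CC([C:8]2=[CH:3]CCCC2)C1>>F[C:1]1(F)[C@@H:3]2CCCC[C@:8]12C1CCC1`. C1 is the carbene carbon with its two fluorines. C3 and C8 are the two carbons of the ring double bond, and C8 also carries the four-membered ring. C3-C8 drops to a single bond. The product as drawn holds a three-membered ring that shares an edge with the six-membered ring, and the two fluorines stand on the apex of that new ring. As drawn, from left to right, this step is an addition of a singlet carbene to an alkene (cyclopropanation).

How high is the saddle point on the way between these two ends, and is that height one number or several? Before any height can be named, a convention has to stand: what follows is electronic energy at ωB97M-V/def2-TZVP on geometries from B3LYP-D3(BJ)/def2-SVP in the gas phase, with each barrier counted from the separated molecules, wherever nothing else is named. On that footing the calculation gives a 5.2 kcal/mol barrier above the separated molecules, in electronic energy at ωB97M-V/def2-TZVP//B3LYP-D3(BJ)/def2-SVP in the gas phase.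

What becomes of this number as the kind of energy changes? With the zero-point energy of the vibrations counted in, the saddle point stands at a 6.8 kcal/mol barrier above the separated molecules, in electronic energy with zero-point energy at ωB97M-V/def2-TZVP//B3LYP-D3(BJ)/def2-SVP in the gas phase. Enthalpy comes next, with a 6.1 kcal/mol barrier above the separated molecules, in enthalpy at ωB97M-V/def2-TZVP//B3LYP-D3(BJ)/def2-SVP in the gas phase. In harmonic free energy the climb comes out as a 19.0 kcal/mol barrier above the separated molecules, in free energy (harmonic, 1 atm) at ωB97M-V/def2-TZVP//B3LYP-D3(BJ)/def2-SVP in the gas phase.

Two choices remain open inside free energy: the handling of soft vibrations and the standard state. The treatment of low modes after Grimme gives each vibration an entropy between that of a harmonic oscillator and that of a free rotor, the softer the vibration the closer to the rotor, while zero-point energy and enthalpy stay harmonic. With this treatment the calculation arrives at a 19.3 kcal/mol barrier above the separated molecules, in free energy (low modes after Grimme, 1 atm) at ωB97M-V/def2-TZVP//B3LYP-D3(BJ)/def2-SVP in the gas phase. Changing the standard state then leads to a 17.4 kcal/mol barrier above the separated molecules, in free energy (low modes after Grimme, 1 M) at ωB97M-V/def2-TZVP//B3LYP-D3(BJ)/def2-SVP in the gas phase. The harmonic treatment at that same standard state stands at a 17.1 kcal/mol barrier above the separated molecules, in free energy (harmonic, 1 M) at ωB97M-V/def2-TZVP//B3LYP-D3(BJ)/def2-SVP in the gas phase.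

From where is the barrier counted? Every number so far starts from the separated molecules. The same saddle point can be measured from a second starting point. From there the climb is an 8.9 kcal/mol barrier above the complex of the two partners, in electronic energy at ωB97M-V/def2-TZVP//B3LYP-D3(BJ)/def2-SVP in the gas phase. The same count in free energy with low modes after Grimme comes to a 10.6 kcal/mol barrier above the complex of the two partners, in free energy (low modes after Grimme, 1 M) at ωB97M-V/def2-TZVP//B3LYP-D3(BJ)/def2-SVP in the gas phase.

How far apart do the two starting points lie? Counted from the complex of the two partners the barrier in electronic energy at B3LYP-D3(BJ)/def2-SVP in the gas phase is 7.1 kcal/mol higher than counted from the separated molecules. Keep basis-set superposition in mind: with a double-zeta basis, partners that sit close use each other's basis functions, so the complex and the saddle point both come out a few kcal/mol too low relative to the separated molecules.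

Where does the step lead once C1-C3 and C1-C8 stand? The step has a reaction energy of -44.4 kcal/mol between the minima at the two ends of the path, in electronic energy at ωB97M-V/def2-TZVP//B3LYP-D3(BJ)/def2-SVP in the gas phase. It has a reaction energy of -46.7 kcal/mol between the minima at the two ends of the path, in electronic energy at B3LYP-D3(BJ)/def2-SVP in the gas phase.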